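`C=C[N:1]([CH3:5])[CH2:6][O:9]C`

On N1 sit a vinyl group, the methyl carbon C5 and the methylene carbon C6, and on C6 sits O9, which carries a methyl group of its own: `C=C[N:1]([CH3:5])[CH2:6][O:9]C>>C=C[N:1]=[CH2:6].C[O:9][CH3:5]`. Sorted by what happens to the bonds, this step stands with steps that start from one molecule, from two public data sets, recomputed at one level, in which likewise a carbon-oxygen bond forms, a carbon-nitrogen bond breaks, a carbon-oxygen bond breaks and a carbon-nitrogen single bond becomes a double bond. The class takes in which changing bonds share an atom and leaves out all else in a structure; in size the members go up to 10 non-hydrogen atoms.

What is the starting molecule? It is a single neutral tertiary amine, `C=C[N:1]([CH3:5])[CH2:6][O:9]C`, in which the one carbon C6 links N1 to O9. The four reacting atoms are N1, C5, C6 and O9; C5 bears three hydrogens and C6 bears two.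

Which bonds change? C5-N1 breaks and C5-O9 forms, so the methyl group C5 passes from nitrogen to oxygen. O9-C6 breaks in the same step, and C6-N1 rises to a double bond. At the saddle point N1, C5, O9 and C6 form a ring of four atoms.

What is new in the products? One molecule has become two. In `C=C[N:1]=[CH2:6]`, N1 now bears only the vinyl group and the double bond to the methylene carbon C6. In `C[O:9][CH3:5]`, which is dimethyl ether, O9 now bears C5 as its second methyl group.

In this class one molecule passes through the saddle point; its barriers here are measured from the minimum at the reactant end of the path, at B3LYP-D3(BJ)/def2-SVP, gas phase, on that level's own geometries and harmonic frequencies. At absolute zero the vibrations still hold energy, the zero-point energy; its change up to the saddle point corrects the electronic barrier. This step's barrier goes from 88.8 kcal/mol in electronic energy to 85.5 kcal/mol with zero-point energy: by -3.3 kcal/mol. Counted over 134 of the class's steps, the correction has a median of -3.2 kcal/mol; the middle four fifths reach from -4.0 kcal/mol to -2.3 kcal/mol; the step told here lies inside that range. With 3.2 kcal/mol taken off, the electronic barrier met the barrier with zero-point energy within 0.9 kcal/mol in at least four of five counted steps; the same serves for a further step of the class. Here: 85.6 kcal/mol with the median correction, 85.5 kcal/mol by the calculation: 0.1 kcal/mol apart, inside the margin.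

How often such an estimate holds was counted on some computed cases of the class; for further cases it may hold less often.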